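`C[C:2](O)=[O:6].O[CH:7]=[CH2:1]`

On C2 of `C[C:2](O)=[O:6]` sit a methyl group and a hydroxyl group, beside the double bond to O6. On C7 of `O[CH:7]=[CH2:1]` sit a hydroxyl group and one hydrogen, and C1, at the other end of that double bond, is a bare methylene end. These are acetic acid and vinyl alcohol, and the reaction as drawn is `C[C:2](O)=[O:6].O[CH:7]=[CH2:1]>>C[C@@:2]1(O)[O:6][CH2:1][C@H:7]1O`. What changes in this step is this: a carbon-carbon bond forms, a carbon-oxygen bond forms, a carbon-carbon double bond becomes a single bond and a carbon-oxygen double bond becomes a single bond; the class of this step holds steps that start from two molecules, taken from a public data set and computed anew, that share one pattern of such changes with it. Membership goes by the changing bonds and by which of them share an atom, not by what else the molecules bear; the largest member has 10 non-hydrogen atoms.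

Two bonds form, and each joins one molecule to the other. The carbonyl carbon of the acid, C2, is joined to the hydroxyl-bearing carbon of the alcohol, C7: C2-C7 forms. The carbonyl oxygen, O6, is joined to the methylene end: O6-C1 forms. In the same step C7-C1 drops to a single bond and C2-O6 drops to a single bond. At the saddle point the reacting atoms C2, C7, C1 and O6 form a ring. The product, `C[C@@:2]1(O)[O:6][CH2:1][C@H:7]1O`, is a cyclic ether with four ring atoms, one of them oxygen. In it C2 bears the methyl group, a hydroxyl group, O6 and C7, and C7 bears a hydroxyl group, one hydrogen, C1 and C2. C1 is now a methylene group between C7 and O6. C2 and C7 are both stereocentres as drawn.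

On geometries from B3LYP-D3(BJ)/def2-SVP throughout: electronic energies in the gas phase, with barriers from the separated molecules. From B3LYP/def2-SVP to B3LYP-D3(BJ)/def2-SVP this step's barrier goes from 74.4 kcal/mol to 69.4 kcal/mol: by -5.0 kcal/mol. Of its class 193 steps are computed alike: for them that move has a median of -5.7 kcal/mol, and eight of ten lie between -7.1 kcal/mol and -4.8 kcal/mol: this step lies inside that span. The barrier at B3LYP/def2-SVP with the class's median added came within 1.4 kcal/mol of the barrier at B3LYP-D3(BJ)/def2-SVP in eight of ten or more of these steps: allow for as much on a next step of the class. Taken as it is, this step's barrier at B3LYP/def2-SVP misses the one at B3LYP-D3(BJ)/def2-SVP by 5.0 kcal/mol; the class's median added gives a sum of 68.7 kcal/mol, 0.7 kcal/mol away: within the allowance. This step is itself among the 193 steps counted.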